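The forecaster thought at once of a group transfer around a ring. The drawn structures allow that reading. Partner A is `O=[CH:4]O`, which bears C4 and H4, and partner B is `[H]/[N:9]=[CH:1]/[C:7](C)=[C:5]=C`, which bears C1, C5, C7 and N9. The whole change is `[H]/[N:9]=[CH:1]/[C:7](C)=[C:5]=C.O=[CH:4]O>>C=[C:5]([C:4](=O)O)/[C:7](C)=[CH:1]\[NH2:9]`. C4-C5 forms, N9-H4 forms and C4-H4 breaks, and the atoms H4, C4, C5, C7, C1 and N9 close a ring of six atoms at the transition state.

What would set the height of the barrier? The forecaster reasoned that the nitrogen should be a willing taker of the hydrogen. It reasoned that the cumulated double bonds of partner B should pass into a conjugated diene, so that the step should run strongly toward the product. Both features were expected to pull the barrier down. Against this, the forecaster argued that the formyl bond to hydrogen should be strong and poorly polarised. It thought that the acid carbon should be a reluctant site for a new bond to carbon, since its pi system would already be shared with two oxygen atoms.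

What of the geometry? The forecaster reasoned that hydrogen should move easily between two heavy atoms, while the bond between the heavy atoms should be slow to form. It expected a long distance between the two carbon atoms and a hydrogen roughly midway toward the nitrogen. The forecaster judged that a transition state with such a release of energy should not come late, and it concluded that the saddle point would be central.

What has to be known to begin with is where the atoms stand at the saddle point. For the new bond between the carbon atoms, the optimised structure has C4-C5 at 2.25 Å at the transition state, against C4-C5 at 1.50 Å at the product end of the path. On that distance, the blind forecast of 2.25 Å for C4-C5 at the transition state is exactly the calculated value and counts as a hit. Where is the hydrogen? The same structure shows N9-H4 at 1.26 Å and C4-H4 at 1.42 Å. The forecast of 1.35 Å for N9-H4 is 0.09 Å longer than the calculated value and counts as a hit.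

Lengths alone do not say how much of each bond exists, and a measure must be named: the charges are IAO charges and the bond orders are of Wiberg's kind, in the IAO basis, at B3LYP-D3(BJ)/def2-SVP. By that measure, C4-C5 has covered 25% of the way to its product bond order at the transition state, and N9-H4 has covered 57% of the way to its product bond order. For the breaking bond, C4-H4 has covered 54% of the way to its product bond order. Over the set, the three forming and breaking bonds have made 45% of their change in bond order on average. As to the place of the saddle point on the path, the blind forecast that the transition state would be central holds: the saddle point is central.

Does charge pass between the partners? In the calculation, partner A has taken up 0.06 e of charge at the transition state.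

How high is the climb, and counted from where? The convention comes before the value: energies are given in electronic energy at ωB97M-V/def2-TZVP//B3LYP-D3(BJ)/def2-SVP in the gas phase, unless something else is named, and a barrier is counted from the complex of the two partners. The end of the path lies at a -34.1 kcal/mol reaction energy in electronic energy between the minima at the two ends of the path at ωB97M-V/def2-TZVP//B3LYP-D3(BJ)/def2-SVP in the gas phase. The calculation finds a 36.8 kcal/mol barrier in electronic energy above the complex of the two partners at ωB97M-V/def2-TZVP//B3LYP-D3(BJ)/def2-SVP in the gas phase. Here the blind forecast of 27.0 kcal/mol for the barrier in electronic energy above the complex of the two partners at ωB97M-V/def2-TZVP//B3LYP-D3(BJ)/def2-SVP in the gas phase lies 9.8 kcal/mol under the calculated value.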